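Two bonds have to be made in `COC[C:8]#[N+:6][S-:4].[CH2:1]=[O:2]>>COC[C:8]1=[N:6][S:4][O:2][CH2:1]1`: C8-C1 and S4-O2. Nothing on the drawing breaks outright, but C1-O2 drops to a single bond, and C8-N6 is drawn triple on the left and double on the right. The formal charges on N6 and S4 are gone on the right. The product `COC[C:8]1=[N:6][S:4][O:2][CH2:1]1` carries a five-membered ring of two carbons, one nitrogen, one sulfur and one oxygen, with the methoxymethyl group still on C8.

The step drawn here, read from left to right, is a 1,3-dipolar cycloaddition of a nitrile sulfide to a carbonyl group. This way round is one of two ways in which these two partners could add; calculation alone does not settle which way such partners take in an experiment.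

What has to be known before a barrier means anything? The level at which the structures were found, to begin with. The saddle point and the minima on both sides were optimised at B3LYP-D3(BJ)/def2-SVP, and every other level in this account is a single point on those geometries. A sceptic then asks three things. How high is the barrier at the level of the geometry? What do the other levels give for this saddle point? And how far does each of them stand from that first value?

First the terms of the account: unless something else is named, an energy here is an electronic energy at B3LYP-D3(BJ)/def2-SVP in the gas phase and a barrier is counted from the separated molecules. The saddle point carries a 9.6 kcal/mol barrier at B3LYP-D3(BJ)/def2-SVP in the gas phase, in electronic energy, above the separated molecules. Is that number safe against a change of level? The first single point yields a 14.9 kcal/mol barrier at B3LYP/6-31G(d)//B3LYP-D3(BJ)/def2-SVP in the gas phase, in electronic energy, above the separated molecules. The second returns a 10.2 kcal/mol barrier at B3LYP-D3(BJ)/6-31G(d)//B3LYP-D3(BJ)/def2-SVP in the gas phase, in electronic energy, above the separated molecules. The third reports a 14.9 kcal/mol barrier at M06-2X/6-31G(d)//B3LYP-D3(BJ)/def2-SVP in the gas phase, in electronic energy, above the separated molecules.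

The same doubt applies to the far side of the step: how much energy separates the two sides of the drawn equation? The level of the geometry has a reaction energy of -22.1 kcal/mol at B3LYP-D3(BJ)/def2-SVP in the gas phase, in electronic energy, between the separate, relaxed molecules of the two sides. The first single point yields a reaction energy of -18.0 kcal/mol at B3LYP/6-31G(d)//B3LYP-D3(BJ)/def2-SVP in the gas phase, in electronic energy, between the separate, relaxed molecules of the two sides. The second returns a reaction energy of -23.0 kcal/mol at B3LYP-D3(BJ)/6-31G(d)//B3LYP-D3(BJ)/def2-SVP in the gas phase, in electronic energy, between the separate, relaxed molecules of the two sides. The third reports a reaction energy of -27.8 kcal/mol at M06-2X/6-31G(d)//B3LYP-D3(BJ)/def2-SVP in the gas phase, in electronic energy, between the separate, relaxed molecules of the two sides.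

That leaves the third question, taken in the order already used, for the barrier alone. With B3LYP-D3(BJ)/def2-SVP as the reference, B3LYP/6-31G(d)//B3LYP-D3(BJ)/def2-SVP gives a barrier, counted from the separated molecules, that is 5.3 kcal/mol higher, in electronic energy in the gas phase. Next, with B3LYP-D3(BJ)/def2-SVP as the reference, B3LYP-D3(BJ)/6-31G(d)//B3LYP-D3(BJ)/def2-SVP moves the barrier, counted from the separated molecules, by no more than 0.6 kcal/mol, in electronic energy in the gas phase: the two values count as about the same. Finally, with B3LYP-D3(BJ)/def2-SVP as the reference, M06-2X/6-31G(d)//B3LYP-D3(BJ)/def2-SVP gives a barrier, counted from the separated molecules, that is 5.3 kcal/mol higher, in electronic energy in the gas phase.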